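`CC/[C:3](C)=[S+:6]/[O-:7].FC(F)(F)[C:9]#[CH:4]`

The ring of five atoms in which the bonds change runs C3, C4, C9, O7, S6 and back to C3. Three of these atoms come from one reactant and two from the other.

The three-atom unit belongs to `CC/[C:3](C)=[S+:6]/[O-:7]`. Its C3 bears an ethyl group and a methyl group and is joined by a double bond to S6. S6 carries a positive formal charge and is joined to O7, which carries a negative formal charge. As drawn, the ethyl group stands trans to O7 across the double bond, and the methyl group stands cis to it. S6 and O7 bear no further substituents.

The two-atom unit belongs to `FC(F)(F)[C:9]#[CH:4]`, a terminal alkyne. C4 is its open end and bears one hydrogen. C9 is its inner carbon and bears the trifluoromethyl group.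

In the reaction, C3-C4 forms, joining the carbon with the two alkyl groups to the hydrogen-bearing end of the alkyne. O7-C9 forms as well, joining the oxygen end of the first reactant to the carbon with the trifluoromethyl group. C3-S6 drops to a single bond, and C4-C9, a triple bond in the alkyne, is a double bond in the product. Every atom of both reactants is found in the product, and the two formal charges are gone.

The product is `CC[C@@:3]1(C)[S:6][O:7][C:9](C(F)(F)F)=[CH:4]1`, a neutral five-membered ring in which sulfur and oxygen are neighbours. The ethyl and methyl groups both remain on C3, which now has four different groups around it and is drawn with one configuration. The trifluoromethyl group remains on C9, which is the ring carbon attached to O7. The hydrogen remains on C4, the ring carbon attached to C3.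

This reaction's class has a card, which rests on 43 reactions of our own computing; each is, as drawn, a 1,3-dipolar cycloaddition of a sulfine (a thiocarbonyl oxide) to an alkyne, and has a path that joins its two ends; all of them are computed here along the path that bonds the substituted carbon of the alkyne to the oxygen end of the dipole, and vary in the group trans to the oxygen on the thiocarbonyl S-oxide's methyl-bearing carbon and in the group on the triple bond. The level is ωB97M-V/def2-TZVP//B3LYP-D3(BJ)/def2-SVP in the gas phase, the energies are electronic, and a barrier counts from the separated molecules. The card's barriers have a median of 21.2 kcal/mol; eight of ten lie between 18.5 kcal/mol and 23.8 kcal/mol. The card's test on itself: each member is left out in turn and given the median of the others; the mean absolute error is 1.7 kcal/mol, and 60% of the estimates lie within two kcal/mol. This reaction's own estimate, made without it, is 21.0 kcal/mol. The barrier from the calculation itself is 21.5 kcal/mol. Among the card's barriers this one lies inside the span that holds eight of ten. The estimate came out 0.5 kcal/mol too low, a miss smaller than the card's mean error of 1.7 kcal/mol. At the saddle point, C3-C4 measures 2.06 Å to 2.26 Å in eight of ten of the card's reactions, 2.11 Å by the card's estimate and 2.25 Å in the calculation; O7-C9 measures 2.08 Å to 2.44 Å in eight of ten of the card's reactions, 2.28 Å by the card's estimate and 2.11 Å in the calculation. The saddle point is early, judged by how far the bond changes have come.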